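`O=c1o[cH:9][c:6](C(F)(F)F)[cH:1][cH:7]1.CS[C:4]#[C:3]C`

Student: What changes in this cycloaddition when the group on C4 of the alkyne goes from methylthio to bromo?

Tutor: Let us begin with the drawings and leave the numbers for later. The methylthio member runs as `O=c1o[cH:9][c:6](C(F)(F)F)[cH:1][cH:7]1.CS[C:4]#[C:3]C>>CS[C:4]1=[C:3](C)[C@H:9]2OC(=O)[C@@H:7]1[CH:1]=[C:6]2C(F)(F)F`, and the bromo member runs as `O=c1o[cH:9][c:6](C(F)(F)F)[cH:1][cH:7]1.C[C:3]#[C:4]Br>>C[C:3]1=[C:4](Br)[C@@H:7]2C(=O)O[C@H:9]1[C:6](C(F)(F)F)=[CH:1]2`. Both start from the pyrone `O=c1[cH:7][cH:1][c:6](C(F)(F)F)[cH:9]o1`. In its ring, C9 stands beside the ring oxygen and next to C6, which carries the trifluoromethyl group, while C7 stands beside the carbonyl carbon. The alkyne offers two carbons: C3 carries a methyl group and C4 carries the group that varies, methylthio in `C[C:3]#[C:4]SC` and bromo in `C[C:3]#[C:4]Br`. So the one change sits directly on a reacting atom. C7-C4 forms at the changed carbon, and C9-C3 forms at its neighbour.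

From these structures the forecaster reasoned that the ring carbonyl and the trifluoromethyl group would make the pyrone strongly electron-poor. The barrier should then fall as the alkyne becomes a better electron donor. The forecaster expected the sulfur of the methylthio group to donate a lone pair into the triple bond. The forecaster thought that a bromine on C4 would be a much weaker lone-pair donor and that its inductive pull would partly cancel that donation. It concluded that the methylthio member would have the clearly lower barrier and that the electronic difference between a strong sulfur donor and a weak halogen donor would set the size of the gap.

Energies are given in electronic energy at ωB97M-V/def2-TZVP//B3LYP-D3(BJ)/def2-SVP in the gas phase, unless something else is named, and a barrier is counted from the separated molecules. The blind forecast that the methylthio member would have the lower barrier holds: the barrier in electronic energy above the separated molecules at ωB97M-V/def2-TZVP//B3LYP-D3(BJ)/def2-SVP in the gas phase for the methylthio member, 21.2 kcal/mol, is lower than that for the bromo member, 24.1 kcal/mol. In the calculation, the barrier in electronic energy above the separated molecules at ωB97M-V/def2-TZVP//B3LYP-D3(BJ)/def2-SVP in the gas phase of the bromo member lies 2.9 kcal/mol above that of the methylthio member. The blind forecast of 3.0 kcal/mol for the gap by which the methylthio member would lie below the other, both barriers taken in electronic energy above the separated molecules at ωB97M-V/def2-TZVP//B3LYP-D3(BJ)/def2-SVP in the gas phase, came out 0.1 kcal/mol too large, which counts as a hit.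

Now look at the two transition states, one bond at a time. The bond orders are of Wiberg's kind, in the IAO basis, at B3LYP-D3(BJ)/def2-SVP. The group was changed on C4, and the bond that reaches C4 is C7-C4. At this bond, C7-C4 at the transition state of the methylthio member, 3.45 Å, is longer than that bond at the transition state of the bromo member, 2.32 Å. As for how far it has come, the share of its change in bond order that C7-C4 has made at the transition state of the methylthio member, 9%, is smaller than that at the transition state of the bromo member, 29%.

The other new bond closes at C3, the alkyne carbon with the methyl group. Here C9-C3 at the transition state of the methylthio member, 1.81 Å, is shorter than that bond at the transition state of the bromo member, 2.22 Å. On its progress, the share of its change in bond order that C9-C3 has made at the transition state of the methylthio member, 60%, is larger than that at the transition state of the bromo member, 33%.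

Now set the two bonds of one structure side by side: at the transition state of the methylthio member, C7-C4 is less advanced than C9-C3, and C7-C4 at the transition state of the bromo member, 2.32 Å, is longer than C9-C3, 2.22 Å. Along the path, the transition state is early in both members. At the end of the step, with the products formed, the reaction energy in electronic energy between the separate, relaxed molecules of the two sides at ωB97M-V/def2-TZVP//B3LYP-D3(BJ)/def2-SVP in the gas phase for the methylthio member, -40.6 kcal/mol, is higher than that for the bromo member, -45.2 kcal/mol.

And the C9-C3 distance at the transition state: does it go along with the barrier?

In this pair the lower barrier in electronic energy above the separated molecules at ωB97M-V/def2-TZVP//B3LYP-D3(BJ)/def2-SVP in the gas phase goes with the shorter C9-C3 distance at the transition state.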